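The structures as drawn put a fluorophenyl group and a furyl group beside the reacting atoms: `Fc1ccccc1[C:7]#[N+:9][S-:8].c1coc([C:2]#[CH:1])c1>>Fc1ccccc1-[c:7]1[n:9][s:8][cH:1][c:2]1-c1ccco1`. On the left, C7 carries the fluorophenyl ring, whose fluorine stands on the ring carbon next to the point of attachment. C7 is joined to N9, which bears a formal positive charge, and N9 to S8, which bears a formal negative charge. In the partner, C2 carries the furyl ring, attached through the ring carbon next to oxygen, while the terminal C1 carries a hydrogen. As drawn, from left to right, this step is a 1,3-dipolar cycloaddition of a nitrile sulfide to an alkyne. C7-C2 forms and S8-C1 forms, so a ring of five atoms closes, with N9 between C7 and S8.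

The saddle point and the minima on both sides were optimised at B3LYP-D3(BJ)/def2-SVP, and every other level discussed here is a single point on those geometries. Three questions are open for this one case. How high is the barrier at the geometry's own level? What do the other levels give on the same structures? What reaction energies stand beside those barriers?

Throughout, barriers are counted from the separated molecules; unless something else is named they are given in electronic energy, in the gas phase, at B3LYP-D3(BJ)/def2-SVP. For the optimised saddle point, the calculation arrives at a barrier in electronic energy above the separated molecules at B3LYP-D3(BJ)/def2-SVP in the gas phase that comes to 5.8 kcal/mol. The single point with the dispersion term left out yields a barrier in electronic energy above the separated molecules at B3LYP/def2-SVP//B3LYP-D3(BJ)/def2-SVP in the gas phase that comes to 17.5 kcal/mol. Changing both functional and basis set brings in the remaining level. The same saddle point then carries a barrier in electronic energy above the separated molecules at ωB97M-V/def2-TZVP//B3LYP-D3(BJ)/def2-SVP in the gas phase that comes to 8.9 kcal/mol.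

Now the product side of the step. Between the two reactants and the ring product, the optimised structures give a reaction energy in electronic energy between the separate, relaxed molecules of the two sides at B3LYP-D3(BJ)/def2-SVP in the gas phase that comes to -79.8 kcal/mol. The single point with the dispersion term left out comes out with a reaction energy in electronic energy between the separate, relaxed molecules of the two sides at B3LYP/def2-SVP//B3LYP-D3(BJ)/def2-SVP in the gas phase that comes to -69.9 kcal/mol. For the remaining level, the same minima carry a reaction energy in electronic energy between the separate, relaxed molecules of the two sides at ωB97M-V/def2-TZVP//B3LYP-D3(BJ)/def2-SVP in the gas phase that comes to -87.9 kcal/mol.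

What separates the barriers, measured from the geometry's own level? Two shifts can be stated for this saddle point, taken in the same order of levels. At B3LYP-D3(BJ)/def2-SVP, in electronic energy, the D3(BJ) dispersion term lowers the barrier, counted from the separated molecules, by 11.7 kcal/mol. Turning to the remaining single-point level, in electronic energy in the gas phase, the change from B3LYP-D3(BJ)/def2-SVP to ωB97M-V/def2-TZVP//B3LYP-D3(BJ)/def2-SVP raises the barrier, counted from the separated molecules, by 3.2 kcal/mol.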